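What changes, bond by bond, in `CO[B:4](OC)[CH2:1]/[CH:2]=[CH:9]/C.FC(F)[CH:5]=[O:6]>>CO[B:4](OC)[O:6][C@@H:5](C(F)F)[C@H:9](C)[CH:2]=[CH2:1]`, and how far does its barrier depend on the way it is calculated?

As drawn, from left to right, this step is an allylboration of an aldehyde. Two bonds have to be made, C9-C5 and B4-O6, and one has to be broken, C1-B4. Now the molecules that carry these atoms. In the boron compound, B4 bears two methoxy groups and a four-carbon chain, attached through its methylene end, C1. C1 is joined to C2, and C2 is doubly bonded to C9, which carries a hydrogen and a methyl group; across that double bond the methyl group and C1 stand trans. C9 lies three bonds from B4. The other molecule is difluoroacetaldehyde: C5 is the carbonyl carbon, with one hydrogen and a difluoromethyl group, and O6 is its oxygen.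

The new C9-C5 bond joins the chain to the carbonyl carbon, and the new B4-O6 bond joins boron to the carbonyl oxygen. O6-C5 drops to a single bond. C9-C2 drops to a single bond, and C2-C1 rises to a double bond. At the saddle point the reacting atoms B4, C1, C2, C9, C5 and O6 form a ring of six atoms, in the shape of a boat. In the product, B4 bears three oxygens, O6 among them; C5 bears O6 and C9 beside its hydrogen and difluoromethyl group; C9 bears a vinyl group made of C2 and C1 beside its hydrogen and methyl group. C5 and C9 are stereocentres, each with its configuration as drawn.

On geometries from B3LYP-D3(BJ)/def2-SVP throughout: electronic energies in the gas phase, with barriers from the separated molecules. Between M06-2X/def2-TZVP and ωB97M-V/def2-TZVP this step's barrier moves by +1.7 kcal/mol: from 8.8 kcal/mol to 10.5 kcal/mol. That move has a median of +2.2 kcal/mol in its class (70 steps computed alike) and runs from +1.6 kcal/mol to +2.9 kcal/mol in eight of ten: this step lies inside that span. Add the class's median to a barrier at M06-2X/def2-TZVP: in eight of ten or more of these steps the sum lay within 0.7 kcal/mol of the barrier at ωB97M-V/def2-TZVP; on a next step of the class allow for as much. For this step the sum is 11.0 kcal/mol and the barrier at ωB97M-V/def2-TZVP 10.5 kcal/mol: 0.5 kcal/mol apart, within the allowance; without the median added the miss is 1.7 kcal/mol; this step is one of the 70 steps counted.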